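`CS(=O)(=O)[C:3]([CH:2]=[CH2:6])=[CH2:9].O=C[CH:8]=[CH2:5]`

Six carbon atoms make up the ring in which the bonds change at the saddle point: C6, C2, C3 and C9 of the diene `C=CC(=C)S(C)(=O)=O`, and C8 and C5 of its partner `C=CC=O`. What has to be known about this step, and what can be read from the drawings alone? With labels the reaction is `CS(=O)(=O)[C:3]([CH:2]=[CH2:6])=[CH2:9].O=C[CH:8]=[CH2:5]>>CS(=O)(=O)[C:3]1=[CH:2][CH2:6][C@@H:8](C=O)[CH2:5][CH2:9]1`.

The drawings give the bookkeeping. C6-C8 forms and C9-C5 forms, one new bond at each end of the diene. C2-C3 rises to a double bond. C6-C2 drops to a single bond, C3-C9 drops to a single bond, and C8-C5 drops to a single bond. The methylsulfonyl group stands on C3 and the aldehyde group on C8, so the product `CS(=O)(=O)C1=CC[C@@H](C=O)CC1` carries the two groups at opposite positions of its new cyclohexene ring. In the optimised saddle point the diene is s-cis and the approach is endo.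

The drawings give no energy. How high is the barrier of this step? Does the answer depend on the level at which the energy is taken, and by how much? A sceptic first asks what convention any such number stands on. In what follows, the level is B3LYP-D3(BJ)/def2-SVP in the gas phase and the energies are given in electronic energy, unless something else is named; a barrier is counted from the separated molecules. The saddle point and the minima on both sides were optimised at that level; every other level enters as a single point on those geometries.

What does the geometry's own level say? The calculation gives a 5.5 kcal/mol barrier in electronic energy above the separated molecules at B3LYP-D3(BJ)/def2-SVP in the gas phase. What comes out when the energy is taken elsewhere? One finds a 15.1 kcal/mol barrier in electronic energy above the separated molecules at B3LYP/def2-SVP//B3LYP-D3(BJ)/def2-SVP in the gas phase. The next level in the row yields a 4.0 kcal/mol barrier in electronic energy above the separated molecules at PBE0-D3(BJ)/def2-SVP//B3LYP-D3(BJ)/def2-SVP in the gas phase. The last of the four returns a 13.2 kcal/mol barrier in electronic energy above the separated molecules at ωB97M-V/def2-TZVP//B3LYP-D3(BJ)/def2-SVP in the gas phase.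

What does the product side look like at these same four levels? The geometry's own level has a -48.7 kcal/mol reaction energy in electronic energy between the separate, relaxed molecules of the two sides at B3LYP-D3(BJ)/def2-SVP in the gas phase. Beside it stands a -41.6 kcal/mol reaction energy in electronic energy between the separate, relaxed molecules of the two sides at B3LYP/def2-SVP//B3LYP-D3(BJ)/def2-SVP in the gas phase. Then comes a -59.6 kcal/mol reaction energy in electronic energy between the separate, relaxed molecules of the two sides at PBE0-D3(BJ)/def2-SVP//B3LYP-D3(BJ)/def2-SVP in the gas phase. The fourth entry is a -49.6 kcal/mol reaction energy in electronic energy between the separate, relaxed molecules of the two sides at ωB97M-V/def2-TZVP//B3LYP-D3(BJ)/def2-SVP in the gas phase.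

Which way, and how far, does each of the other levels shift the barrier against the geometry's own? In the same order: going from B3LYP-D3(BJ)/def2-SVP to B3LYP/def2-SVP//B3LYP-D3(BJ)/def2-SVP, in electronic energy in the gas phase, raises the barrier, counted from the separated molecules, by 9.6 kcal/mol. For the second, going from B3LYP-D3(BJ)/def2-SVP to PBE0-D3(BJ)/def2-SVP//B3LYP-D3(BJ)/def2-SVP, in electronic energy in the gas phase, lowers the barrier, counted from the separated molecules, by 1.5 kcal/mol. For the third, going from B3LYP-D3(BJ)/def2-SVP to ωB97M-V/def2-TZVP//B3LYP-D3(BJ)/def2-SVP, in electronic energy in the gas phase, raises the barrier, counted from the separated molecules, by 7.7 kcal/mol.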